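In `CC[C@@:4]1(C=O)[CH2:7][C:2](=O)[O:3]1>>CC[C:4](C=O)=[CH2:7].O=[C:2]=[O:3]`, C7-C2 and C4-O3 have to break, while C7-C4 and O3-C2 each rises to a double bond. As drawn, from left to right, this step is a loss of carbon dioxide from a beta-lactone ([2+2] cycloreversion to an alkene). The starting material `CC[C@@:4]1(C=O)[CH2:7][C:2](=O)[O:3]1` is built on a four-membered ring of C4, C7, C2 and O3. That ring is a cyclic ester: C2 is the carbonyl carbon and carries its own oxygen outside the ring, and O3 is the ring oxygen that links C2 to C4. C7 is a methylene group between C4 and C2, with two hydrogens on it and no substituent. C4 is a quaternary stereocentre with four different groups on it: the ring oxygen O3, the ring methylene C7, an ethyl group and a formyl group. Two ring bonds that share no atom break, C7-C2 between two carbons and C4-O3 between carbon and oxygen. The other two ring bonds stay in place, and each rises to a double bond: C7-C4 and O3-C2. No hydrogen moves, the bonds from C4 to the ethyl and formyl groups stay as they are, and neither side carries a formal charge. The ring opens into two molecules. In `[CH2:7]=[C:4](C=O)CC` the new double bond C7-C4 has a methylene end at C7, while C4 now bears the ethyl group and the formyl group and is a stereocentre no longer, with the new double bond right next to the aldehyde carbonyl. The second product, `O=[C:2]=[O:3]`, has C2 double-bonded to O3 and to the oxygen it carried from the start. Barriers from the reactant at its lowest located minimum, in electronic energy, in the gas phase, on geometries optimised at B3LYP-D3(BJ)/def2-SVP. At B3LYP-D3(BJ)/def2-SVP this step's barrier is 35.3 kcal/mol, at ωB97M-V/def2-TZVP 41.4 kcal/mol: a move by +6.1 kcal/mol. Of its class 166 steps are computed alike: for them that move has a median of +6.4 kcal/mol, and eight of ten lie between +4.3 kcal/mol and +8.0 kcal/mol: this step lies inside that span. For a next step of this class computed alike: add the class's median to the barrier at B3LYP-D3(BJ)/def2-SVP and allow for 2.1 kcal/mol: so near the sum came to the barrier at ωB97M-V/def2-TZVP in eight of ten or more of these steps. Tried on this step: 41.7 kcal/mol expected, 41.4 kcal/mol found at ωB97M-V/def2-TZVP: off by 0.3 kcal/mol, inside the allowance.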